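`C[C:5]1(C)[CH:9]=[CH:7][C:4](c2ccc([N+](=O)[O-])cc2)=[CH:1][S:2]1`

C5 is the saturated ring carbon: it carries two methyl groups and is bonded to S2. On the other side of sulfur sits C1, a ring carbon with one hydrogen, and its neighbour C4 carries the nitrophenyl group. The ring has six atoms, sulfur among them. The ring double bonds are C4-C1 and C9-C7. Drawn with labels, the step is `C[C:5]1(C)[CH:9]=[CH:7][C:4](c2ccc([N+](=O)[O-])cc2)=[CH:1][S:2]1>>C[C:5](C)=[CH:9]/[CH:7]=[C:4](/c1ccc([N+](=O)[O-])cc1)[CH:1]=[S:2]`.

The step drawn here, read from left to right, is a six-electron ring opening of a 2H-thiopyran, in which the bond from sulfur to the saturated ring carbon breaks, to an open-chain thiocarbonyl compound with a cis middle double bond.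

Reading the two sides against each other: S2-C5 breaks, S2-C1 rises to a double bond and C4-C1 drops to a single bond. Along the chain, C7-C4 and C5-C9 each rise to a double bond, and C9-C7 drops to a single bond.

How hard should that be from the structures alone? The forecaster reasoned that the two methyl groups would weaken S2-C5 as a bond to a tertiary carbon. It expected the nitrophenyl group to extend conjugation over the open triene and to accept some charge from the sulfur end. Both effects should bring the barrier below that of an unsubstituted thiopyran. The forecaster argued that a weak carbon-sulfur double bond would be a poor trade for the single bond. The new conjugation should not compensate, and the open form should lie above the ring. The barrier should then be that endothermicity added to the intrinsic barrier of the opening.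

Time for energies, and first the convention: barriers are counted from the reactant at its lowest located minimum; unless something else is named they are given in electronic energy, in the gas phase, at ωB97M-V/def2-TZVP//B3LYP-D3(BJ)/def2-SVP. For this saddle point the calculation has a barrier of 31.9 kcal/mol in electronic energy above the reactant at its lowest located minimum at ωB97M-V/def2-TZVP//B3LYP-D3(BJ)/def2-SVP in the gas phase. The blind forecast of 28.0 kcal/mol for the barrier in electronic energy above the reactant at its lowest located minimum at ωB97M-V/def2-TZVP//B3LYP-D3(BJ)/def2-SVP in the gas phase lies 3.9 kcal/mol under the calculated value.

That is one number of several for the same saddle point. With vibrations brought in, the step has a barrier of 30.3 kcal/mol in electronic energy with zero-point energy above the reactant at its lowest located minimum at ωB97M-V/def2-TZVP//B3LYP-D3(BJ)/def2-SVP in the gas phase. Moving to enthalpy, I note a barrier of 30.4 kcal/mol in enthalpy above the reactant at its lowest located minimum at ωB97M-V/def2-TZVP//B3LYP-D3(BJ)/def2-SVP in the gas phase. Free energy comes next, with a barrier of 30.1 kcal/mol in free energy (harmonic, 1 atm) above the reactant at its lowest located minimum at ωB97M-V/def2-TZVP//B3LYP-D3(BJ)/def2-SVP in the gas phase. Switching the standard state, I get a barrier of 30.1 kcal/mol in free energy (harmonic, 1 M) above the reactant at its lowest located minimum at ωB97M-V/def2-TZVP//B3LYP-D3(BJ)/def2-SVP in the gas phase.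

The treatment of low modes after Grimme gives each vibration an entropy between that of a harmonic oscillator and that of a free rotor, closer to the rotor the softer the vibration, while zero-point energy and enthalpy stay harmonic. On that treatment I have a barrier of 30.0 kcal/mol in free energy (low modes after Grimme, 1 atm) above the reactant at its lowest located minimum at ωB97M-V/def2-TZVP//B3LYP-D3(BJ)/def2-SVP in the gas phase. The other standard state there comes with a barrier of 30.0 kcal/mol in free energy (low modes after Grimme, 1 M) above the reactant at its lowest located minimum at ωB97M-V/def2-TZVP//B3LYP-D3(BJ)/def2-SVP in the gas phase.

Then the zero itself. It can also sit at the reactant end of the path, and there the step has a barrier of 31.8 kcal/mol in electronic energy above the minimum at the reactant end of the path at ωB97M-V/def2-TZVP//B3LYP-D3(BJ)/def2-SVP in the gas phase.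

Now where the step leads. This step has a reaction energy of 25.9 kcal/mol in electronic energy between the minima at the two ends of the path at ωB97M-V/def2-TZVP//B3LYP-D3(BJ)/def2-SVP in the gas phase. The same ends carry a reaction energy of 20.4 kcal/mol in electronic energy between the minima at the two ends of the path at B3LYP-D3(BJ)/def2-SVP in the gas phase. The remaining count is a reaction energy of 19.6 kcal/mol in electronic energy between the separate, relaxed molecules of the two sides at ωB97M-V/def2-TZVP//B3LYP-D3(BJ)/def2-SVP in the gas phase. The blind forecast of 11.0 kcal/mol for the reaction energy in electronic energy between the separate, relaxed molecules of the two sides at ωB97M-V/def2-TZVP//B3LYP-D3(BJ)/def2-SVP in the gas phase lies 8.6 kcal/mol under the calculated value.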